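`C[C@@:9]1(c2ccc(Br)cc2)[CH2:6][C:7](=O)[O:8]1`

Two bonds have to break here, C6-C7 and C9-O8, and two pairs of atoms that are already joined change bond order in the same step: C6-C9 rises to a double bond, and O8-C7 rises to a double bond. The whole change, as drawn: `C[C@@:9]1(c2ccc(Br)cc2)[CH2:6][C:7](=O)[O:8]1>>C[C:9](c1ccc(Br)cc1)=[CH2:6].O=[C:7]=[O:8]`.

The starting material is `C[C@@:9]1(c2ccc(Br)cc2)[CH2:6][C:7](=O)[O:8]1`, a cyclic ester with a four-membered ring. Walking round the ring with the labels: C9 carries the ring oxygen O8 and the methylene carbon C6, C6 connects to the carbonyl carbon C7, and C7 closes back to O8. That makes three carbons and one oxygen in the ring. C7 also carries the carbonyl oxygen outside the ring, which has no label of its own.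

C9 has no hydrogen. Its four neighbours are O8, C6, a methyl group and a para-bromophenyl group. These four are all different, so C9 is a stereocentre, and the drawing gives it a defined configuration. C6 is a plain methylene with two hydrogens, sitting between C9 and C7.

Two molecules come out, and the four ring atoms split into two pairs: C9 with C6, and C7 with O8. The carbon part is `[CH2:6]=[C:9](C)c1ccc(Br)cc1`, an alkene whose two alkene carbons are C9 and C6. The methyl and the para-bromophenyl group both stay on C9, and C6 ends as a terminal methylene with its two hydrogens. C9 has three neighbours in this product, so the stereocentre is gone. The other molecule is `O=[C:7]=[O:8]`, carbon dioxide, with C7 in the middle, O8 on one side and the old carbonyl oxygen on the other. In the drawing, every hydrogen stays on its carbon, and the aromatic ring and its bromine come through untouched.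

For this reaction's class there is a card, counted over 30 reactions that we computed ourselves; as drawn, each is a loss of carbon dioxide from a beta-lactone ([2+2] cycloreversion to an alkene), and each has a path that joins its two ends; all of them start from a 4,4-disubstituted beta-lactone, and vary in the group on the ring carbon of the beta-lactone that bears the ring oxygen and a methyl group. A barrier counts from the minimum at the reactant end of the path; all energies are electronic, at ωB97M-V/def2-TZVP//B3LYP-D3(BJ)/def2-SVP in the gas phase. Eight of ten barriers of the card lie between 36.6 kcal/mol and 41.0 kcal/mol; the median is 38.9 kcal/mol. How far such an estimate carries, the members show: left out in turn and given the median of the others, they are missed by 1.5 kcal/mol on the mean; for 70% of them the estimate lies within two kcal/mol. For this reaction the estimate, the median of the other members, is 38.9 kcal/mol. The barrier from the calculation itself is 37.5 kcal/mol. Against the card's middle eight tenths this barrier lies inside the span. At 1.4 kcal/mol too high, the estimate's miss is about as large as the card's mean error of 1.5 kcal/mol. At the saddle point, for C6-C7 the card's middle eight tenths run from 1.69 Å to 1.76 Å, the card's estimate is 1.73 Å, the calculated length 1.70 Å; for C9-O8 the card's middle eight tenths run from 2.18 Å to 2.29 Å, the card's estimate is 2.23 Å, the calculated length 2.28 Å. As judged by how far its bonds have changed, the saddle point is central.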